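`C[Si:1](C)(C)[C:8](CC#N)=[O:7]`

Read the drawing from the silicon: Si1 carries three methyl groups and sits directly on the carbonyl carbon C8, whose other neighbour is a methylene carbon bearing a cyano group: `C[Si:1](C)(C)[C:8](CC#N)=[O:7]>>C[Si:1](C)(C)[O:7][C:8]CC#N`. As drawn, from left to right, this step is a 1,2-shift of silicon from carbon to oxygen in an acylsilane.

The molecule on the left is the acylsilane itself, a neutral compound in which O7 is bonded to C8 alone. The molecule on the right, also neutral, holds the same atoms joined up differently: O7 stands between Si1 and C8. C8 there has two bonds as drawn, one to O7 and one to the methylene carbon, with no hydrogen on it and no formal charge. On the product side Si1-O7 is the new bond, and Si1-C8 is lost. C8-O7 drops to a single bond.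

A reaction energy is the difference between the reactant and the product, each at its lowest located minimum; both levels are run on one set of geometries, from B3LYP-D3(BJ)/def2-SVP; the energies are electronic, in the gas phase. This step's reaction energy reads 24.2 kcal/mol at M06-2X/def2-TZVP and 24.3 kcal/mol at ωB97M-V/def2-TZVP; the shift is +0.1 kcal/mol. Within the class, over 105 counted steps, shifts run from +0.3 kcal/mol to +0.8 kcal/mol in eight cases of ten, with a median of +0.6 kcal/mol; among those counted, this step lies under that span. Given a further step of the class, its reaction energy at M06-2X/def2-TZVP plus 0.6 kcal/mol stands for the one at ωB97M-V/def2-TZVP, usually to within 0.3 kcal/mol, as far as that span reaches from the median; the margin is on the shift between the two levels alone, not on how accurate either level is. For this step the rule yields 24.2 kcal/mol plus 0.6 kcal/mol, that is 24.8 kcal/mol, where ωB97M-V/def2-TZVP gives 24.3 kcal/mol, 0.5 kcal/mol away, outside the margin.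

How often such an estimate holds was counted on some computed cases of the class; for further cases it may hold less often.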